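`CO[CH:5]=[CH2:9].Fc1c(F)c(F)c([C:3](=[O:4])[O:10][OH:2])c(F)c1F`

Notes on this step, starting from the drawing. C5 carries the methoxy group and one hydrogen, and C9 at the other end of the double bond is a bare methylene end. On the other molecule O2-O10 is the peroxide bond, with H2 sitting on O2. O10 hangs on C3, and C3 also bears the carbonyl oxygen O4 and a pentafluorophenyl ring.

The step as drawn: `CO[CH:5]=[CH2:9].Fc1c(F)c(F)c([C:3](=[O:4])[O:10][OH:2])c(F)c1F>>CO[C@H:5]1[CH2:9][O:2]1.Fc1c(F)c(F)c([C:3]([OH:4])=[O:10])c(F)c1F`

The step drawn here, read from left to right, is an epoxidation of an alkene by a peracid (the Prilezhaev reaction).

Comparing the two sides, C9-O2 and C5-O2 form, O2-O10 and O2-H2 break, and H2-O4 forms. C3-O4 drops to a single bond, O10-C3 rises to a double bond, and C9-C5 drops to a single bond.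

From the structures one would expect the methoxy group to make the double bond electron-rich. The forecaster reasoned that the pentafluorophenyl ring would make O2 strongly electrophilic. It argued that both effects should lower the barrier. The forecaster reasoned that trading a weak peroxide bond for two strong carbon-oxygen bonds should make the step strongly exothermic, and that the transition state should therefore sit early. The forecaster thought O2-O10 the softest coordinate, so that bond should change before C5-O2. The forecaster concluded that the path should run smoothly in one stage through a single transition state.

The setting, unless another is named: electronic energy, B3LYP-D3(BJ)/def2-SVP, the gas phase, with a barrier measured from the complex of the two partners. The bond orders are of Wiberg's kind, in the IAO basis and the charges are IAO charges.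

Where does the transition state lie? 24% of the stretch of the path in which the bonds change lies before the transition state. Bonds to watch: C9-O2 and O2-O10. At 24% of the stretch of the path in which the bonds change, the electronic energy at B3LYP-D3(BJ)/def2-SVP in the gas phase is 16.1 kcal/mol above the complex of the two partners, with C9-O2 at 2.03 Å (bond order 0.34), C5-O2 at 2.43 Å (0.12), H2-O4 at 1.73 Å (0.11), O2-H2 at 1.00 Å (0.75), O2-O10 at 1.81 Å (0.53).

How far has the change gone at the transition state? The blind forecast that the transition state would be early holds: the several forming and breaking bonds have made 22% of their change in bond order at the transition state, on average: by that measure (under 40% early, over 60% late) it is early; where it lies on the way, in per cent of the stretch, is another measure.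

Next, the height of the barrier. The calculation puts the climb at a 24.4 kcal/mol barrier at ωB97M-V/def2-TZVP//B3LYP-D3(BJ)/def2-SVP in the gas phase, in electronic energy, above the complex of the two partners. The path itself carries a 16.1 kcal/mol barrier at B3LYP-D3(BJ)/def2-SVP in the gas phase, in electronic energy, above the complex of the two partners. The blind forecast of 10.0 kcal/mol for the barrier in electronic energy above the complex of the two partners at B3LYP-D3(BJ)/def2-SVP in the gas phase lies 6.1 kcal/mol under the calculated value.

Do the bonds change together or one after the other? The blind forecast that O2-O10 would change before C5-O2 along the path holds: along the path C5-O2 lags behind O2-O10. By position, O2-O10 is half changed at 27% of the stretch of the path in which the bonds change, and C5-O2 is half changed at 77% of that stretch. For the two carbon ends, along the path C9-O2 changes before C5-O2. On the hydrogen, along the path H2-O4 and O2-H2 change together. The blind forecast that the path would run in one stage holds: the path runs in one stage.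

Then C5-O2 and H2-O4 are the bonds to read. At 97% of the stretch of the path in which the bonds change, the electronic energy at B3LYP-D3(BJ)/def2-SVP in the gas phase is 28.4 kcal/mol below the complex of the two partners, with C9-O2 at 1.40 Å (bond order 0.96), C5-O2 at 1.77 Å (0.65), H2-O4 at 1.01 Å (0.68), O2-H2 at 1.57 Å (0.17), O2-O10 at 2.49 Å (0.01).

At 97% of that stretch the path is not yet at its end: the energy there lies 25.1 kcal/mol above the minimum at the product end of the path. The calculation gives a -53.5 kcal/mol reaction energy at B3LYP-D3(BJ)/def2-SVP in the gas phase, in electronic energy, between the minima at the two ends of the path.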